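Look at the reaction as drawn: `c1c(C#N)cccc1S(N1c2c(ccc(c2)Cl)NC(=O)[CH2:9]1)(=O)=O.c1cccc2c1C([N:2]([O:3])C2=O)=O>>C1([CH:9]N(S(c2cc(ccc2)C#N)(=O)=O)c2c(N1)ccc(Cl)c2)=O.c12C(=O)[N:2]([OH:3])C(=O)c1cccc2`. You can read a lot off this before any calculation. The substrate holds a six-membered ring, fused to a benzene ring that bears a chlorine. In that ring, C9 carries H9 and one further hydrogen. One neighbour of C9 is an amide carbonyl carbon; the other is the ring nitrogen that bears the sulfonyl group, and that sulfonyl group carries a benzene ring with a cyano group. Now turn to the phthalimide oxyl. O3 is drawn as a radical oxygen, and it sits on N2, which stands between the two carbonyl groups of the five-membered ring.

What has to change? C9-H9 breaks and the new bond H9-O3 forms. In the products, C9 is a carbon radical with one hydrogen, and O3 carries the former H9. Read left to right, the step is a hydrogen atom transfer to the phthalimide N-oxyl radical.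

So you have two questions. How is H9 shared between C9 and O3 in the transition state? And what does that arrangement cost, with those groups beside C9?

Begin with the substrate, which shows C9-H9 of length 1.09 Å at the reactant end. At the saddle point, H9 stands between its two neighbours, with 1.24 Å for H9-O3 and 1.31 Å for C9-H9 in the transition structure. In the product, O3 holds the former H9 with H9-O3 of length 0.99 Å at the end of the path.

What about N2-O3? You see it drawn as a single bond on both sides, so the drawing alone tells you nothing here. The calculation shows N2-O3 measuring 1.25 Å at the path's reactant end, N2-O3 at 1.33 Å in the transition structure and N2-O3 at 1.36 Å at the product end of the path.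

How high does the transition state stand? For the energies, the zero is the partners' complex, with gas-phase electronic energy. Behind both geometries and energies stands a neural network potential, OrbMol v2. The potential approximates ωB97M-V with def2-TZVPD. A small network taught on like steps at the potential's target DFT level adjusted the electronic energies and left the geometries unchanged. The step has a barrier that comes to 21.2 kcal/mol. And where does the step come out? The calculation returns an energy change of 0.3 kcal/mol from the first minimum to the last, the products lying together as one complex. The start is one located arrangement of the partners, in one conformer, which need not be the lowest. Zero-point energy is not part of the electronic energies, while a hydrogen moves in this step. Not drawn is a hydrogen bond at the end, from the former H9 to a carbonyl oxygen (two bonds from C9).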